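`C[S@:4](=[N:7]S(=O)(=O)c1ccco1)[C:6](C)(C)[CH3:5]`

H5-N7 has to be made, and H5-C5 and C6-S4 have to be broken, in the reaction drawn as `C[S@:4](=[N:7]S(=O)(=O)c1ccco1)[C:6](C)(C)[CH3:5]>>C[S:4][NH:7]S(=O)(=O)c1ccco1.C[C:6](C)=[CH2:5]`. As drawn, from left to right, this step is a syn elimination of a sulfilimine over five centres, the nitrogen taking the beta hydrogen, giving an alkene and a sulfenamide. The reactant is a sulfilimine whose sulfur, S4, carries three substituents: a methyl group, a tert-butyl group bonded through C6, and N7, which is drawn with a double link to S4. S4 is drawn with a defined configuration, and this stereocentre is absent from the product that keeps S4. C6 bears two methyl groups besides S4 and C5. C5 is one of the three methyl carbons of the tert-butyl group, and H5 is one of the three hydrogens on C5. N7 carries a sulfonyl group, whose sulfur bears two oxo oxygens and a five-membered furan ring, joined through the ring carbon next to the ring oxygen. H5 passes from C5 to N7, and S4 leaves C6. C5-C6 rises to a double bond, and C5 and C6 end as the two alkene carbons of isobutene, with C6 holding its two methyl groups and C5 its two remaining hydrogens. The link between S4 and N7 is drawn double in the sulfilimine and single in the sulfenamide, where N7 holds the former H5 and the sulfonyl group, and S4 holds the methyl group. The barriers told here are electronic energies, all at B3LYP-D3(BJ)/def2-SVP; no structure was relaxed in a solvent model: each such model acts on the gas-phase geometries as they are; barriers are heights above the reactant at its lowest located minimum. This step's barrier is 20.4 kcal/mol in the gas phase and 23.3 kcal/mol in a conductor-like polarizable continuum model of acetonitrile, a shift of +2.9 kcal/mol with the change of medium. Among the steps counted for the class, 75 in all, the median of the shifts is +3.2 kcal/mol, and +1.2 kcal/mol to +4.6 kcal/mol is the span of eight in ten; this step is one of the counted; it lies within that span. Turning to a further step of this class, the barrier in the gas phase plus 3.2 kcal/mol serves as the estimate of the one in the conductor-like model of acetonitrile, in most cases within 2.0 kcal/mol, the span's greatest distance from the median; the margin tells how well the one medium's barrier can stand in for the other's, nothing on the continuum model's accuracy; the margin of this class is larger than half of its median shift (2.0 kcal/mol against 3.2 kcal/mol): in eight of ten counted steps the barrier shifts the same way, by +1.2 kcal/mol at one end and +4.6 kcal/mol at the other. Taking this step as the case, 20.4 kcal/mol plus 3.2 kcal/mol is 23.6 kcal/mol, and the calculation in the conductor-like model of acetonitrile has 23.3 kcal/mol, so that 0.3 kcal/mol lies between the two, inside the margin; the barrier in the gas phase, left as it is, lies 2.9 kcal/mol from the value computed in the conductor-like model of acetonitrile.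

How often such an estimate holds was counted on some computed cases of the class; for further cases it may hold less often.

On the same geometries the more reliable ωB97M-V/def2-TZVP gives this step a gas-phase barrier of 32.6 kcal/mol.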